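The ring of atoms in which the bonds change belongs to the saddle point of this step, `CS[C:3]([O:1][CH2:4][C:5](F)=[CH2:2])=[S:8]>>CS[C:3](=[O:1])[S:8][CH2:2][C:5](F)=[CH2:4]`, and holds six atoms: S8, C3, O1, C4, C5 and C2. As drawn, from left to right, this step is a concerted [3,3] rearrangement of an O-allylic thiono compound to the S-allylic thiolo compound.

On the left stands a xanthate ester. Its central carbon, C3, carries three heteroatoms: O1 by a single bond, S8 by a double bond, and a second sulfur that holds a methyl group. O1 links C3 to the allyl chain, which runs from the methylene carbon C4 through C5 to the terminal methylene carbon C2, with the double bond between C5 and C2. On the right stands a dithiocarbonate. Here C3 carries O1 by a double bond and S8 by a single bond, and the sulfur with its methyl group is still in place. S8 now holds the allyl chain, which runs from C2 through C5 to C4, with the double bond between C5 and C4.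

Now walk around the atoms from S8 to C3, O1, C4, C5, C2 and back to S8. S8-C2 forms and O1-C4 breaks. C3-O1 rises to a double bond, and S8-C3 drops to a single bond. C4-C5 rises to a double bond, and C5-C2 drops to a single bond. At C3 the two heteroatoms trade roles: the atom bound to the chain changes from O1 to S8, and the atom double-bonded to C3 changes from S8 to O1. The shape of the ring at the saddle point is a boat.

Next, the groups on the reacting atoms as drawn. C5, the middle carbon of the chain, carries a fluorine atom on both sides of the arrow, and that fluorine stands next to C4 and C2, the two carbons where a bond is lost and a bond is made. C4 and C2 each carry two hydrogens. C3 carries the sulfur with the methyl group, which stands outside the ring of reacting atoms. Both molecules are neutral and hold the same atoms, so the step is a plain isomerisation.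

Energies are electronic, at B3LYP-D3(BJ)/def2-SVP in the gas phase, counted from the minimum at the reactant end of the path; how far a bond has come means the share made of its change in Wiberg bond order between the path's two ends. 28.8 kcal/mol up to the saddle point, -11.9 kcal/mol from end to end of the path. At the saddle point S8-C2 measures 2.57 Å (bond order 0.30) and O1-C4 measures 1.90 Å (bond order 0.42). There the two forming and breaking bonds have come 42% of their way on the mean; in its class, 205 steps computed alike, the median is 42% and eight of ten lie between 40% and 44%: this step lies inside that span. These steps split at their median reaction energy, -11.7 kcal/mol: the more downhill half has its saddle points at a median of 41%, the other half at 43%: 2 points apart, the more downhill half the less far along, but step by step the tie is weak (a correlation of +0.47 between reaction energy and progress; under +0.50): in this class the two halves do not part clearly; this step is of the more downhill half. Three classes, computed alike and ordered by their median reaction energies, each with that median and, behind it, the median of how far the bonds have come at its saddle points: a Diels-Alder reaction with an alkyne as the dienophile, 78 steps: -54.9 kcal/mol, 29%; this step's class, 205 steps: -11.7 kcal/mol, 42%; a 1,5-shift of an acyl group from oxygen to nitrogen, 35 steps: -6.4 kcal/mol, 37%. In 0 of every 100 steps of this step's class the bond that stands in S8-C2's place is further along at the saddle point than the one in O1-C4's, in 77 the other way round; in 23 the two are level or no call can be made; in this step O1-C4 is the further along. Eight of ten or more of the steps of this step's class keep within 2 points of its median; allow for as much on a next step of the class.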